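`COC(=O)[N:8]=[N+:1]=[N-:4].O=C[CH:3]=[CH2:7]>>COC(=O)[N:8]1[N:1]=[N:4][C@@H:3](C=O)[CH2:7]1`

`COC(=O)[N:8]=[N+:1]=[N-:4].C=CC[CH:3]=[CH2:7]>>C=CC[C@@H:3]1[N:4]=[N:1][N:8](C(=O)OC)[CH2:7]1`

The pair shown is made of two reactions of a single class: from left to right as drawn, a 1,3-dipolar cycloaddition of an azide to an alkene each time.

Same in both: the azide on the left-hand side, with a methoxycarbonyl group on N8 and the nitrogen chain N8, N1, N4, and an alkene partner whose double bond C7-C3 ends in a methylene at C7. Each left-hand side is two separate molecules; each right-hand side is one molecule, with a five-membered ring running N8, N1, N4, C3, C7. The bond changes read the same for the formyl member and the allyl member. New on the right: N8-C7 and N4-C3, two bonds that the left has nowhere. No connection between atoms is gone, but N8-N1 drops to a single bond and C7-C3 drops to a single bond. The formal plus charge on N1 and the formal minus charge on N4 are gone too, so the right-hand side is drawn with no charges. The one thing changed is the group on C3: a formyl group in the formyl member, an allyl group in the allyl member. On the left it sits on an alkene carbon, on the right on a ring carbon, and on both sides directly on C3, an atom that takes the new bond to N4. The allyl group's own double bond stands one methylene away from C3.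

The reaction energies compared are electronic ones, for the gas phase; reaction energies are ranked with their signs, the more negative being the lower, and not ranked at 1.0 kcal/mol or less apart; one definition serves both members: right-hand side less left-hand side, taken between the separate, relaxed molecules of the two sides; reactants and products keep the structures optimised at B3LYP-D3(BJ)/def2-SVP, at whichever level their energy is computed.

The formyl member has a reaction energy of -25.8 kcal/mol at B3LYP-D3(BJ)/def2-SVP, the allyl member one of -31.4 kcal/mol: a difference of 5.6 kcal/mol, and the allyl member lies lower.

At B3LYP-D3(BJ)/def2-TZVP the formyl member shows a reaction energy of -18.7 kcal/mol, the allyl member one of -24.8 kcal/mol; the allyl member's reaction energy is the lower of the two, by 6.1 kcal/mol.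

The difference, the allyl member's reaction energy less the formyl member's, is what a formal exchange would cost or give: the allyl member's reaction forwards together with the formyl member's backwards.

The shifts from B3LYP-D3(BJ)/def2-SVP to B3LYP-D3(BJ)/def2-TZVP are +7.1 kcal/mol (the formyl member) and +6.6 kcal/mol (the allyl member): the difference goes from -5.6 kcal/mol to -6.1 kcal/mol, a change of 0.5 kcal/mol.

Within the class (490 counted pairs from 505 reactions), one reaction energy shifts by 6.8 kcal/mol and a pair's difference by 0.4 kcal/mol (median sizes); in eight pairs out of ten the difference changes by 0.9 kcal/mol at most; ranking is possible at B3LYP-D3(BJ)/def2-SVP for 350 pairs: at B3LYP-D3(BJ)/def2-TZVP the ranking comes out the same in 299, opposite in 1, too close to call in 50; this pair is part of that count.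

In the case of one more pair from this class, carry the difference at B3LYP-D3(BJ)/def2-SVP over unchanged; eight times out of ten the difference at B3LYP-D3(BJ)/def2-TZVP lies within 0.9 kcal/mol of that; the lower member stays the lower in 299 of 350 pairs that can be ranked; the 0.4 kcal/mol of a difference compares with 6.8 kcal/mol for a reaction energy on its own: at least double; the counts compare one setting with the other and give no verdict on either level.

Held against that rule, this pair's difference changes by 0.5 kcal/mol, within the rule's 0.9 kcal/mol; the ranking is the same both times: the allyl member lies lower at B3LYP-D3(BJ)/def2-SVP and at B3LYP-D3(BJ)/def2-TZVP.

How often such an estimate holds was counted on some computed cases of the class; for further cases it may hold less often.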